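What happens when these two molecules meet, and how high is the barrier of that step?

Let us begin with what the drawing gives: the groups on and next to the reacting atoms. One partner is `CC1=CC=CC1`, a ring of five carbons with a methyl group on one ring carbon, and the other is `N#CC#CC#N`, a chain of four carbons with a nitrogen at each end. With labels on the reacting atoms, the step is drawn as `C[C:6]1=[CH:2][CH:9]=[CH:4]C1.N#C[C:1]#[C:3]C#N>>C[C@@:6]12C[C@@H:4]([CH:9]=[CH:2]1)[C:3](C#N)=[C:1]2C#N`. The step drawn here, read from left to right, is a Diels-Alder reaction with an alkyne as the dienophile.

The ring molecule is the diene. Its four reacting atoms run C6, C2, C9, C4, with the double bonds C6-C2 and C9-C4 joined by the single bond C2-C9. C6 is the end that carries the methyl group, C4 is the end that carries a hydrogen, and C2 and C9 carry one hydrogen each. The fifth ring atom, a methylene carbon, has no label: it links C6 and C4, and none of its bonds changes. The alkyne is the other partner. Its two reacting atoms are C1 and C3, joined by the triple bond C1-C3, and each carries one cyano group.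

Two bonds form in this step. C6-C1 is a new bond, joining the methyl-bearing end of the diene to one alkyne carbon, and C4-C3 is a new bond, joining the other end of the diene to the other alkyne carbon. Within the diene, C6-C2 drops to a single bond, C9-C4 drops to a single bond, and C2-C9 rises to a double bond. Within the alkyne, C1-C3 drops to a double bond.

The product has a bicyclic frame: a new ring of five atoms, C6, C1, C3, C4 and the methylene carbon, shares C6, C4 and the methylene carbon with the old ring. C6 now bears the methyl group and no hydrogen, C4 keeps its hydrogen, and C1 and C3 each keep their cyano group.

B3LYP-D3(BJ)/def2-SVP for energies, geometries and harmonic frequencies alike, ideal gases at 298.15 K and 1 atm each; in this class two molecules meet at the saddle point, and barriers count from the separated molecules. Added here are the changes in zero-point energy and thermal enthalpy and the entropy term, which is minus the temperature times the change in entropy. 4.4 kcal/mol in electronic energy, 16.6 kcal/mol in free energy: a correction of +12.2 kcal/mol. Two molecules become one unit at the saddle point, so free motion turns into vibration: the entropy term alone comes to +11.7 kcal/mol. Four in five of 78 counted reactions of the class show a correction from +11.3 kcal/mol to +12.6 kcal/mol, median +12.2 kcal/mol; here it lies inside that range. Adding 12.2 kcal/mol to the electronic barrier of each of these reactions gave the one in free energy to within 0.9 kcal/mol in at least four cases in five: the margin to keep. For this reaction the sum is 16.6 kcal/mol, the computed barrier 16.6 kcal/mol: a gap of 0.0 kcal/mol, inside the margin.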